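`[n:4]1c([nH]c(=O)c2c[n:1][c:2](-[c:9]3[c:6]([Cl:3])ccc[cH:7]3)[n:5]12)C[C@H](C(F)(F)F)C`

Two ring systems sit on the single bond C2-C9 of `[n:4]1c([nH]c(=O)c2c[n:1][c:2](-[c:9]3[c:6]([Cl:3])ccc[cH:7]3)[n:5]12)C[C@H](C(F)(F)F)C`: a benzene ring on the side of C9 and, on the side of C2, an imidazole ring fused to a triazinone ring. In the imidazole ring, C2 stands between N1 and N5, and N5 is a fusion atom bonded to N4 of the triazinone ring. In the benzene ring, C9 stands between C6 and C7. The triazinone ring also holds a carbonyl group and a ring nitrogen with its hydrogen, and a fluorinated alkyl chain hangs from the carbon bonded to N4. Around C2-C9, C6 bears a chlorine, C7 bears a hydrogen, N5 belongs to a fused ring and N1 is bare. What happens here is a rotation about the bond that joins two aromatic rings, through the flat form. Going through the plane brings N5 past C7 and N1 past C6. OrbMol v2 (a neural network potential) yielded both energies and geometries. The drawing gives start and end alike and leaves the motion open. How far from one plane do the two rings stand at the start? Which atoms meet at the transition state, and how nearly? Do the bond C2-C9 and the angle at C2 give way during the passage? How much energy does the passage take, and does either end lie lower? The twist about C2-C9 goes from about 60° at the start to 0° at the saddle point and to about 60° at the end. The dihedral angle N5-C2-C9-C6 is 180° at the saddle point. The potential was built to copy ωB97M-V with def2-TZVPD. At the saddle point, where N5 meets C7, N4···H7 is down to 2.11 Å. Where N1 passes C6, N1···Cl3 closes to 2.88 Å in the transition state. The angle N1-C2-C9 is 127° at the start, 125° at the saddle and 127° at the end. At the start C2-C9 is 1.47 Å, at the saddle point 1.48 Å, at the end 1.47 Å. Barriers start from the first minimum, as gas-phase electronic energy, unless noted. The passage requires a climb of 4.8 kcal/mol in electronic energy to the saddle point and a barrier of 5.9 kcal/mol in free energy at 298 K, Grimme's treatment of low modes. The path was traced from a single initial conformer. The end minus the start is 0.0 kcal/mol in electronic energy, too little to call one the lower. In free energy at 298 K the end lies at 0.1 kcal/mol against the start. The passage with N5 facing C6 was not computed.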